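`CC(C)(Br)[C:1]#[CH:6].C[BH:5]C`

You have to make C1-B5 and C6-H5, and you have to break B5-H5, in this reaction: `CC(C)(Br)[C:1]#[CH:6].C[BH:5]C>>CC(C)(Br)[C:1](=[CH2:6])[B:5](C)C`. As drawn, from left to right, this step is a hydroboration of an alkyne by a free monomeric borane, boron and hydrogen adding to one side over four centres. What do you have in each molecule? The alkyne `[CH:6]#[C:1]C(C)(C)Br` is a terminal one: a triple bond joins C1 and C6, C6 carries one hydrogen, and C1 carries a carbon that bears two methyl groups and a bromine atom. The partner `C[BH:5]C` is dimethylborane: B5 bears two methyl groups and H5. And what is new in the product `[CH2:6]=[C:1]([B:5](C)C)C(C)(C)Br`? You now find a double bond between C1 and C6, C1 bears the dimethylboryl group through B5, and C6 is a methylene end that carries the former H5 beside its original hydrogen. Geometries from B3LYP-D3(BJ)/def2-SVP; on them electronic energies in the gas phase, barriers from the separated molecules. Between B3LYP-D3(BJ)/def2-SVP and B3LYP-D3(BJ)/def2-TZVP this step's barrier moves by +3.5 kcal/mol: from 2.2 kcal/mol to 5.7 kcal/mol. The class's own record, 126 steps computed alike: a median move of +4.9 kcal/mol, eight of ten from +3.5 kcal/mol to +6.2 kcal/mol: this step lies at the lower edge of that span. For a next step computed alike expect the barrier at B3LYP-D3(BJ)/def2-TZVP within 1.4 kcal/mol of its barrier at B3LYP-D3(BJ)/def2-SVP plus the class's median: of the steps counted, eight of ten or more bear that out. With nothing added this step's barriers at B3LYP-D3(BJ)/def2-SVP and at B3LYP-D3(BJ)/def2-TZVP lie 3.5 kcal/mol apart; counting the median in, the sum is 7.1 kcal/mol, the distance 1.4 kcal/mol: within the allowance. This step belongs to the 126 steps counted.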